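`Clc1ccc(/[CH:6]=[S+:5]/[O-:8])cc1.FC(F)(F)[C:2]#[CH:9]>>FC(F)(F)[C:2]1=[CH:9][O:8][S:5][C@@H:6]1c1ccc(Cl)cc1`

`Clc1ccc(/[CH:6]=[S+:5]/[O-:8])cc1.CS[C:2]#[CH:9]>>CS[C:2]1=[CH:9][O:8][S:5][C@H:6]1c1ccc(Cl)cc1`

Taken from left to right as drawn, the one reaction is a 1,3-dipolar cycloaddition of a sulfine (a thiocarbonyl oxide) to an alkyne and so is the other.

One group differs between the two drawings: the trifluoromethyl member has a trifluoromethyl group on C2 of its alkyne, and the methylthio member has a methylthio group there. On the left-hand side of each reaction stand two molecules. One is the sulfine, identical in both members: C6 carries a hydrogen and a chlorophenyl ring and is double-bonded to S5, and S5, drawn with a positive charge, is joined to O8, drawn with a negative charge. The other is the alkyne, with a triple bond between C2 and C9 and a hydrogen on C9. On the right-hand side of each reaction stands one neutral molecule, a five-membered ring of C2, C9, O8, S5 and C6. Two bonds are new on that side, in both members: C6-C2 and O8-C9. No pair of atoms bonded on the left-hand side is separated on the right-hand side. C6-S5 drops to a single bond, and the triple bond C2-C9 is a double bond in the ring. The changed group is attached directly to C2, an atom whose bonds change, on each side: on the left-hand side to the alkyne carbon that bears no hydrogen, on the right-hand side to the ring carbon joined to C6 and double-bonded to C9.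

What is compared throughout is the electronic reaction energy at B3LYP-D3(BJ)/def2-SVP; both reaction energies are defined alike: the difference between the separate, relaxed molecules of the two sides, with the left-hand side subtracted; a difference of 1.0 kcal/mol or less is too close to call; above that, the lower reaction energy is the more negative or less positive one; the four numbers rest on the structures optimised in the gas phase.

The trifluoromethyl member's reaction energy in the gas phase amounts to -70.0 kcal/mol, the methylthio member's to -63.9 kcal/mol; the difference comes to 6.1 kcal/mol, and the lower value belongs to the trifluoromethyl member.

In a conductor-like polarizable continuum model of toluene the reaction energy of the trifluoromethyl member is -68.0 kcal/mol and that of the methylthio member -61.1 kcal/mol: a difference of 6.9 kcal/mol, and the trifluoromethyl member lies lower.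

On paper, the methylthio member's reaction forwards and the trifluoromethyl member's backwards add up to an exchange, whose energy is the methylthio member's reaction energy less the trifluoromethyl member's.

Between the gas phase and the conductor-like model of toluene the shifts in reaction energy are +2.0 kcal/mol for the trifluoromethyl member, +2.8 kcal/mol for the methylthio member: the difference goes from +6.1 kcal/mol to +6.9 kcal/mol, a change of 0.8 kcal/mol.

In this class, where 566 pairs of 461 reactions are counted, 0.3 kcal/mol is the median size of a difference's change, 2.5 kcal/mol that of a reaction energy's shift; in eight pairs out of ten the change is 0.5 kcal/mol or less; ranking is possible in the gas phase for 435 pairs: in the conductor-like model of toluene the ranking comes out the same in 422, opposite in none, too close to call in 13; this pair was itself counted.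

On a further pair from this class, the difference in the conductor-like model of toluene can be put equal to the one in the gas phase, a rule that is off by 0.5 kcal/mol or less eight times out of ten; the lower member stays the lower in 422 of 435 pairs that can be ranked; for a single reaction energy the median shift is 2.5 kcal/mol, two times the difference's 0.3 kcal/mol or more; the 0.5 kcal/mol reflects how the differences scatter, not how accurate the continuum model is.

This pair's own difference changes by 0.8 kcal/mol between the two settings, outside the rule's 0.5 kcal/mol; and the trifluoromethyl member keeps the lower reaction energy from the gas phase to the conductor-like model of toluene.

How often such an estimate holds was counted on some computed cases of the class; for further cases it may hold less often.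

A basis as small as def2-SVP describes oxidised sulfur poorly. With the geometries unchanged, a better level, ωB97M-V/def2-TZVP, gives gas-phase reaction energies of -59.5 kcal/mol for the trifluoromethyl member and -53.6 kcal/mol for the methylthio member.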